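Notes to self on the sulfur version of the allyl vinyl shift, `CC[C:6]([S:8][CH2:3][CH:7]=[CH2:2])=[CH2:9]>>CC[C:6](=[S:8])[CH2:9][CH2:2][CH:7]=[CH2:3]`. Start with what sits where. In `CC[C:6]([S:8][CH2:3][CH:7]=[CH2:2])=[CH2:9]` the sulfur S8 links two pieces. One piece is an allyl group: the methylene C3 on sulfur, then C7, then the terminal methylene C2. The other piece is a vinyl unit, with C6 bonded to S8 and doubly bonded to the terminal methylene C9. C6 also carries an ethyl group. The allyl carbons carry only hydrogens.

Reading across to `CC[C:6](=[S:8])[CH2:9][CH2:2][CH:7]=[CH2:3]`: C9-C2 forms and S8-C3 breaks. C6-S8 rises to a double bond and C3-C7 rises to a double bond. C9-C6 drops to a single bond and C7-C2 drops to a single bond. The reacting atoms form a ring of six at the transition state, in a chair shape.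

What would one say without numbers? The forecaster reasoned that the sulfur-carbon bond to be cut is long and weak, so its cleavage should cost little. It reasoned that the chair with a bare allyl fragment should add no penalty. It also thought that a carbon-carbon pi bond must be disturbed on the way, so the climb would still count for something. For the energy balance, the forecaster argued that the new thiocarbonyl pi bond would be a weak one, so the product should gain little from it. The forecaster thought that the ethyl group on C6 would help the thiocarbonyl carbon somewhat. Overall it expected a mildly exothermic step.

Now the convention, needed from here on: barriers are counted from the reactant at its lowest located minimum; unless something else is named they are given in electronic energy, in the gas phase, at ωB97M-V/def2-TZVP//B3LYP-D3(BJ)/def2-SVP. For the saddle point the calculation finds a barrier of 26.0 kcal/mol in electronic energy above the reactant at its lowest located minimum at ωB97M-V/def2-TZVP//B3LYP-D3(BJ)/def2-SVP in the gas phase. On the height of the climb, the blind forecast of 25.0 kcal/mol for the barrier in electronic energy above the reactant at its lowest located minimum at ωB97M-V/def2-TZVP//B3LYP-D3(BJ)/def2-SVP in the gas phase came out 1.0 kcal/mol too low, which counts as a hit. The two sides of the step differ by a -4.1 kcal/mol reaction energy in electronic energy between the separate, relaxed molecules of the two sides at ωB97M-V/def2-TZVP//B3LYP-D3(BJ)/def2-SVP in the gas phase. The blind forecast of -9.0 kcal/mol for the reaction energy in electronic energy between the separate, relaxed molecules of the two sides at ωB97M-V/def2-TZVP//B3LYP-D3(BJ)/def2-SVP in the gas phase came out 4.9 kcal/mol too low.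

Where does the count start? Taking the other starting point, the same saddle point shows a barrier of 26.0 kcal/mol in electronic energy above the minimum at the reactant end of the path at ωB97M-V/def2-TZVP//B3LYP-D3(BJ)/def2-SVP in the gas phase.

Next, the same geometries at other levels: on the geometries optimised at B3LYP-D3(BJ)/def2-SVP, the saddle point's and those of the minima on both sides, the barrier in electronic energy above the reactant at its lowest located minimum in the gas phase comes to 19.3 kcal/mol at B3LYP-D3(BJ)/def2-SVP, 20.7 kcal/mol at B3LYP-D3(BJ)/def2-TZVP, 20.4 kcal/mol at PBE0-D3(BJ)/def2-SVP, 25.3 kcal/mol at ωB97X-D/6-311+G(d,p) and 26.0 kcal/mol at ωB97M-V/def2-TZVP. Shift by shift, set against B3LYP-D3(BJ)/def2-SVP, B3LYP-D3(BJ)/def2-TZVP//B3LYP-D3(BJ)/def2-SVP raises the barrier, counted from the reactant at its lowest located minimum, by 1.4 kcal/mol, both in electronic energy in the gas phase. With the other hybrid, set against B3LYP-D3(BJ)/def2-SVP, PBE0-D3(BJ)/def2-SVP//B3LYP-D3(BJ)/def2-SVP raises the barrier, counted from the reactant at its lowest located minimum, by 1.1 kcal/mol, both in electronic energy in the gas phase. Then, set against B3LYP-D3(BJ)/def2-SVP, ωB97X-D/6-311+G(d,p)//B3LYP-D3(BJ)/def2-SVP raises the barrier, counted from the reactant at its lowest located minimum, by 5.9 kcal/mol, both in electronic energy in the gas phase.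

Solvent models come at the end. For toluene, going from the gas phase to a conductor-like polarizable continuum model of toluene at B3LYP-D3(BJ)/def2-SVP, in electronic energy, moves the barrier, counted from the reactant at its lowest located minimum, by 0.3 kcal/mol, which counts as about the same, and going from the gas phase to the SMD (solvation model based on density) continuum model of toluene at B3LYP-D3(BJ)/def2-SVP, in electronic energy, moves the barrier, counted from the reactant at its lowest located minimum, by 0.9 kcal/mol, which counts as about the same. For acetonitrile, going from the gas phase to a conductor-like polarizable continuum model of acetonitrile at B3LYP-D3(BJ)/def2-SVP, in electronic energy, moves the barrier, counted from the reactant at its lowest located minimum, by 0.6 kcal/mol, which counts as about the same. Finally, going from the gas phase to the SMD (solvation model based on density) continuum model of acetonitrile at B3LYP-D3(BJ)/def2-SVP, in electronic energy, lowers the barrier, counted from the reactant at its lowest located minimum, by 1.1 kcal/mol.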